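Acetoxymethyl member: `CC(=O)OCC/[C:2]([CH2:9]COC(C)=O)=[O+:6]/[O-:1]>>CC(=O)OCC/[C:2](=[CH:9]/COC(C)=O)[O:6][OH:1]`. Isopropyl member: `CC(C)C/[C:2]([CH2:9]C(C)C)=[O+:6]/[O-:1]>>CC(C)C/[C:2](=[CH:9]/C(C)C)[O:6][OH:1]`.

As drawn, from left to right, either reaction is a 1,4-shift of a hydrogen from the syn alkyl group of a carbonyl oxide to its end oxygen.

Same in both: the reacting core. C2 carries O6, O6 carries O1, and C2 also carries C9, a carbon with H9 on it. As drawn, O6 has the formal positive charge and O1 the formal negative one, so each reactant is a carbonyl oxide, neutral overall. H9-C9 breaks and H9-O1 forms: one bond of each kind. In the drawing, C9-C2 rises to a double bond and C2-O6 drops to a single bond in the same step. O6 and O1 stay joined.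

The group that is changed sits directly on C9, an atom that loses a bond. In the acetoxymethyl member, C9 bears an acetoxymethyl group: a methylene joined through oxygen to an acetyl group. In the isopropyl member, C9 bears an isopropyl group: a methine carbon with two methyl groups. Note for later: the other arm on C2 is a methylene carrying that same group, so each reactant has two identical arms as drawn, and only one of them reacts.

Products: each is a neutral alkene with C9-C2 as its double bond. C2 bears a hydroperoxy group, with O6 on C2 and the former H9 on O1, and keeps the unreacted arm. C9 keeps its group and has one hydrogen left.

Both levels are asked on one set of geometries, optimised at B3LYP-D3(BJ)/def2-SVP; no lower barrier is named where the two lie within 1.0 kcal/mol; for either member a barrier is the height above the reactant at its lowest located minimum; all barriers here are electronic energies in the gas phase.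

At B3LYP-D3(BJ)/def2-SVP, the acetoxymethyl member has a barrier of 17.3 kcal/mol and the isopropyl member one of 17.8 kcal/mol; at 0.5 kcal/mol apart the two are too close to call.

For the acetoxymethyl member the barrier at ωB97M-V/def2-TZVP is 16.8 kcal/mol, for the isopropyl member it is 17.9 kcal/mol, a gap of 1.1 kcal/mol with the acetoxymethyl member as the lower.

With the change of level the acetoxymethyl member's barrier moves by -0.5 kcal/mol and the isopropyl member's by +0.1 kcal/mol; taken as the isopropyl member's barrier less the acetoxymethyl member's, the gap is +0.5 kcal/mol at B3LYP-D3(BJ)/def2-SVP and +1.1 kcal/mol at ωB97M-V/def2-TZVP, a move of 0.6 kcal/mol.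

With 82 pairs of 38 reactions of this class counted, the sizes of the moves have these medians: 0.4 kcal/mol for a barrier, 0.7 kcal/mol for a gap; for eight of ten gaps the move is 1.2 kcal/mol or less; the order that is called at B3LYP-D3(BJ)/def2-SVP, in 54 pairs, stands at ωB97M-V/def2-TZVP in 50, is turned round in none and is too close to call in 4; this pair is one of those counted.

Turning to a further pair of the class, the gap at ωB97M-V/def2-TZVP is usually found within 1.2 kcal/mol of the gap at B3LYP-D3(BJ)/def2-SVP; a barrier by itself moves by 0.4 kcal/mol in the median, no further than a gap (0.7 kcal/mol); these numbers leave aside how near either level comes to the truth.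

For this pair the gap's move is 0.6 kcal/mol: within the 1.2 kcal/mol of eight in ten; the order of the two is too close to call at B3LYP-D3(BJ)/def2-SVP and called at ωB97M-V/def2-TZVP, with the acetoxymethyl member the lower.

How often such an estimate holds was counted on some computed cases of the class; for further cases it may hold less often.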